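Student: In `[H]/N=[C:6](N)/[N:2]=[C:8](/C)[NH:1]O>>C[C:8]#[N:2].[H]/N=[C:6](/N)[NH:1]O`, which bonds change, and how far has each come at the saddle point?

Tutor: Begin with what the drawing shows. The reactant `[H]/N=[C:6](N)/[N:2]=[C:8](/C)[NH:1]O` is a chain in which N2 sits between two carbons. C6 also bears an imino group and an amino group. C8 bears a methyl group and N1, and N1 in turn bears a hydrogen and a hydroxyl group. The products are `C[C:8]#[N:2]` and `[H]/N=[C:6](/N)[NH:1]O`. Set the two sides next to each other: N1-C6 forms, C6-N2 breaks and N1-C8 breaks, while the drawn double bond between C8 and N2 becomes the triple bond of the nitrile. The four reacting atoms N1, C6, N2 and C8 make up a ring of four atoms at the transition state.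

What would one expect from the structures alone? The forecaster reasoned that the lone pair on N1 is partly tied up toward C8. It mistakenly thought that the two nitrogen groups on C6 both push electrons toward that carbon (the amino group does, but the imino nitrogen pulls them away), and inferred that C6 should take up N1 reluctantly and the new bond should be long at the saddle point. The forecaster argued that the pull toward a stable nitrile would encourage an early stretch of the bond from N1 to C8. It concluded that this breaking bond would be further along than the forming one. The forecaster judged a four-membered arrangement to be poor for orbital overlap and guessed that the products would lie above the reactant, so it expected a high barrier.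

The saddle point and the energies are the RGD1 data set's: electronic energies at B3LYP-D3/TZVP in the gas phase, each side as the set optimised it, each molecule on its own. The set assigned the saddle point to this reaction with a trained classifier and reports no path followed from it at a DFT level. Bond orders (Wiberg, IAO basis) and IAO charges are ours, at B3LYP-D3(BJ)/def2-SVP on the set's geometries.

The optimised saddle point has lengths of 1.58 Å for N1-C6 and 2.04 Å for C6-N2 and 1.57 Å for N1-C8 at the transition state. On the forming bond: the forecast of 1.95 Å for N1-C6 is 0.37 Å longer than the calculated value. The forecast of 1.85 Å for N1-C8 is 0.28 Å longer than the calculated value. Lengths are one view of the four-membered ring, and bond orders are another. The ring shows an N1-C6 bond order of 0.77 and an N1-C8 bond order of 0.75. For the bond that opens the chain, the calculation finds a C6-N2 bond order of 0.33, and beside it stands a C8-N2 bond order of 2.09. Turning to the two bonds at N1: the forecast that N1-C8 would be further along than N1-C6 at the transition state does not hold: at the transition state, N1-C8 is less advanced than N1-C6; by the shares of their change, 73% for N1-C6 and 39% for N1-C8. As for the position of the whole: the three forming and breaking bonds have made 61% of their change in bond order on average, and the saddle point is late.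

Now the energies. The climb comes out as a barrier above the reactant that comes to 58.7 kcal/mol. About that height, the blind forecast of 42.0 kcal/mol for the barrier lies 16.7 kcal/mol under the calculated value. The two sides are set apart by a reaction energy of 9.6 kcal/mol. For the way back, the calculation gives a reverse barrier of 49.1 kcal/mol above the separate products.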